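The first reactant, `C=CC[N+:8](=[CH2:7])[O-:9]`, carries three groups on its central nitrogen N8: an allyl group, a terminal methylene carbon C7 drawn with a double bond to N8, and the oxygen O9. As drawn, N8 bears a formal positive charge and O9 a formal negative charge. The second reactant, `CC(C)[C:6]#[CH:3]`, is a terminal alkyne. Its carbon C3 carries only a hydrogen, whereas C6 carries an isopropyl group. The product `C=CC[N:8]1[CH2:7][CH:3]=[C:6](C(C)C)[O:9]1` is a ring of five members in which the sequence runs N8, C7, C3, C6, O9 and back to N8. The allyl group remains on N8 and the isopropyl group remains on C6, now next to the ring oxygen.

Comparison of the drawn structures identifies the bonds that change. C7-C3 forms, joining the methylene carbon to the unsubstituted end of the alkyne. O9-C6 forms, joining the oxygen to the substituted end. C7-N8 drops to a single bond. C3-C6, a triple bond in the alkyne, is a double bond in the product. The alkene of the allyl group takes no part. At the transition state the reacting atoms form a ring of five atoms.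

Several questions remain open once the structures have been read. How high is the barrier? Where on the path does the transition state lie? How long are the two new bonds at given points of the path, and how much bond order do they carry there? Do the bond changes come in a single stage or in separate ones?

Two conventions are needed for the answers. For the energies, what follows is electronic energy at B3LYP-D3(BJ)/def2-SVP in the gas phase wherever nothing else is named, with each barrier counted from the complex of the two partners. For the bonding, bond orders are Wiberg bond orders in the IAO basis.

The path is now followed from the reactant end. On the way up, the quantities to inspect are the two distances between the partners, methylene carbon to alkyne terminus and oxygen to substituted alkyne carbon, each with its bond order. In the calculation, 26% into the stretch of the path in which the bonds change, the electronic energy at B3LYP-D3(BJ)/def2-SVP in the gas phase stands at 11.9 kcal/mol above the complex of the two partners; C7-C3 is 2.37 Å long (bond order 0.18), O9-C6 is 2.32 Å long (0.15).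

The next matter is the top of the profile and its position. According to the computed path, the transition state lies at 39% of the stretch of the path in which the bonds change. The climb to this point amounts to a barrier of 13.8 kcal/mol in electronic energy above the complex of the two partners at B3LYP-D3(BJ)/def2-SVP in the gas phase. A single-point energy on the same geometry yields a barrier of 16.6 kcal/mol in electronic energy above the complex of the two partners at ωB97M-V/def2-TZVP//B3LYP-D3(BJ)/def2-SVP in the gas phase. As for the character of the saddle point, judged by how far the bond changes have come, the transition state is early.

The question of staging comes next. Along the path the bonds change in one stage. Each new bond has its own midpoint: C7-C3 reaches half of its change at 48% of the stretch of the path in which the bonds change, and O9-C6 reaches half of its change at 59% of that stretch.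

Beyond the saddle point the ring closes toward the product. The same two distances and bond orders are worth inspecting again on the product side, along with the energy relative to the starting complex. Here the computed path shows that 75% into the stretch of the path in which the bonds change, the electronic energy at B3LYP-D3(BJ)/def2-SVP in the gas phase stands at 9.4 kcal/mol below the complex of the two partners; C7-C3 is 1.70 Å long (bond order 0.87), O9-C6 is 1.83 Å long (0.70).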